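Student: How high is the barrier of this step, and what number does each level of theory give for it?

Tutor: Begin with the ring of atoms in which the bonds change, and read it off the reaction as drawn: `CC[C:4](C)=[N+:8]=[N-:2].CC(C)C[C:6]#[CH:3]>>CC[C@:4]1(C)[N:8]=[N:2][C:6](CC(C)C)=[CH:3]1`. At the saddle point the reacting atoms C4, N8, N2, C6 and C3 form a ring of five atoms.

The step drawn here, read from left to right, is a 1,3-dipolar cycloaddition of a diazo compound to an alkyne.

On the left, C4 carries a methyl and an ethyl group and is double-bonded to N8, and N2 is the terminal nitrogen. In the alkyne, C6 carries the isobutyl group, and C3 is the terminal carbon with its hydrogen. Two bonds form, C4-C3 and N2-C6. C4-N8 drops to a single bond, and C3-C6 drops to a double bond.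

The saddle point and the minima on both sides were optimised at B3LYP-D3(BJ)/def2-SVP, and each further level here is a single point on those geometries. Two questions are open. How high is the saddle point at the level of the optimisation? And what does each further level make of that barrier?

Unless the sentence names something else, read every energy as electronic energy at B3LYP-D3(BJ)/def2-SVP in the gas phase and every barrier as measured from the separated molecules. For the saddle point, the calculation arrives at an 8.8 kcal/mol barrier above the separated molecules, in electronic energy at B3LYP-D3(BJ)/def2-SVP in the gas phase. The step as a whole comes with a reaction energy that comes to -56.5 kcal/mol between the separate, relaxed molecules of the two sides, in electronic energy at B3LYP-D3(BJ)/def2-SVP in the gas phase.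

Now take the functionals and basis sets one at a time, beginning with PBE0-D3(BJ)/def2-SVP. On those geometries the calculation yields an 8.2 kcal/mol barrier above the separated molecules, in electronic energy at PBE0-D3(BJ)/def2-SVP//B3LYP-D3(BJ)/def2-SVP in the gas phase. For the whole step it yields a reaction energy that comes to -64.8 kcal/mol between the separate, relaxed molecules of the two sides, in electronic energy at PBE0-D3(BJ)/def2-SVP//B3LYP-D3(BJ)/def2-SVP in the gas phase. In electronic energy in the gas phase, the change from B3LYP-D3(BJ)/def2-SVP to PBE0-D3(BJ)/def2-SVP//B3LYP-D3(BJ)/def2-SVP moves the barrier, counted from the separated molecules, by 0.6 kcal/mol: the two values count as about the same.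

Next comes a change of basis set, to PBE0-D3(BJ)/def2-TZVP. Here the saddle point stands at a 10.1 kcal/mol barrier above the separated molecules, in electronic energy at PBE0-D3(BJ)/def2-TZVP//B3LYP-D3(BJ)/def2-SVP in the gas phase. The two sides of the step are separated by a reaction energy that comes to -61.2 kcal/mol between the separate, relaxed molecules of the two sides, in electronic energy at PBE0-D3(BJ)/def2-TZVP//B3LYP-D3(BJ)/def2-SVP in the gas phase. In electronic energy in the gas phase, the change from B3LYP-D3(BJ)/def2-SVP to PBE0-D3(BJ)/def2-TZVP//B3LYP-D3(BJ)/def2-SVP raises the barrier, counted from the separated molecules, by 1.3 kcal/mol.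

The remaining level is ωB97X-D/def2-SVP. On the same geometries the calculation comes out at an 11.7 kcal/mol barrier above the separated molecules, in electronic energy at ωB97X-D/def2-SVP//B3LYP-D3(BJ)/def2-SVP in the gas phase. For the whole step there is a reaction energy that comes to -62.6 kcal/mol between the separate, relaxed molecules of the two sides, in electronic energy at ωB97X-D/def2-SVP//B3LYP-D3(BJ)/def2-SVP in the gas phase. In electronic energy in the gas phase, the change from B3LYP-D3(BJ)/def2-SVP to ωB97X-D/def2-SVP//B3LYP-D3(BJ)/def2-SVP raises the barrier, counted from the separated molecules, by 2.9 kcal/mol.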